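The bonds to be broken and remade are read from the reaction as drawn, `C[C@@:5]12C[C@@H](C(=O)C(F)(F)F)[C@@H:8]([N:6]=[N:4]1)[N:9]=[N:1]2>>C[C:5]1=[N:4][N:6]=[CH:8][C@H](C(=O)C(F)(F)F)C1.[N:9]#[N:1]`. As drawn, from left to right, this step is a retro-Diels-Alder loss of dinitrogen from the bicyclic adduct of an azine and an alkene. Two bonds break, C5-N1 and N9-C8, and no bond forms between atoms that are unbonded in the reactant; every other change is a change of bond order. The reactant is a neutral bicycle with C5 and C8 as its bridgeheads. Three bridges of two atoms each connect them: N4 and N6, doubly bonded to each other, with N4 on C5 and N6 on C8; N1 and N9, doubly bonded to each other, with N1 on C5 and N9 on C8; and a two-carbon bridge, whose methylene carbon stands on C5 and whose other carbon stands on C8. That other carbon bears one hydrogen and a trifluoroacetyl group, a ketone carbonyl carrying a trifluoromethyl group. Each ring of the bicycle has six members. C5 carries a methyl group as its fourth substituent, C8 a hydrogen. Loss of C5-N1 and N9-C8 releases N1 and N9 as dinitrogen, and N1-N9 becomes a triple bond. What is new in the six-membered ring of the product is its pair of carbon-nitrogen double bonds: C5-N4 rises to a double bond, C8-N6 rises to a double bond, and N6-N4 drops to a single bond. The methyl group now stands on the doubly bonded C5, and the hydrogen on the doubly bonded C8. Electronic energies in the gas phase, barriers from the reactant at its lowest located minimum; both levels on geometries from B3LYP-D3(BJ)/def2-SVP. Between M06-2X/def2-TZVP and ωB97M-V/def2-TZVP this step's barrier moves by +1.2 kcal/mol: from 11.5 kcal/mol to 12.7 kcal/mol. Its class, 376 steps computed alike, has a median of +1.3 kcal/mol for that change, with eight of ten from +1.2 kcal/mol to +1.5 kcal/mol: this step lies at the lower edge of that span. For a next step of this class computed alike, add the class's median to its barrier at M06-2X/def2-TZVP and allow 0.2 kcal/mol either way for the barrier at ωB97M-V/def2-TZVP: of the steps counted, eight of ten or more bear that out. On this step itself the barrier at M06-2X/def2-TZVP lies 1.2 kcal/mol from the one at ωB97M-V/def2-TZVP; the median added brings it to 12.8 kcal/mol, 0.1 kcal/mol away: within the allowance. This step is itself among the 376 steps counted.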